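On seeing the two structures, the forecaster pictured a four-centre exchange in which no proton would move. What is actually drawn? The reaction is `O[C:8](O)=[O:3].C[C:6](=O)[NH2:4]>>C[C:6](=O)[O:3][C:8](O)(O)[NH2:4]`, and partner A is `[O:3]=[C:8](O)O`, which bears O3 and C8, and partner B is `C[C:6]([NH2:4])=O`, which bears N4 and C6. Reading the labels, two new bonds appear and one goes: N4-C8 forms, C6-O3 forms, and C6-N4 breaks. C8-O3, drawn double at the start, drops to a single bond. The four reacting atoms, two carbons, one oxygen and one nitrogen, make a ring of four at the transition state.

What did the forecaster make of that ring? The forecaster reasoned that the nitrogen lone pair would be shared with the neighbouring carbonyl group and would make N4 a poor nucleophile. It reasoned that this sharing should be given up as the amide bond lengthens. The forecaster judged that O3 should be a weak nucleophile as well, and that C6 would be only a middling electrophile. The forecaster thought the four-membered arrangement would add its own cost. It also expected the step to run uphill, since an amide and a carbonyl group would be traded for an ester and a carbon with four heteroatoms. From that the forecaster inferred that the saddle point should lie late, with both new bonds far along. On the lengths, the forecaster expected the contact at C6 to be the tighter of the two forming bonds, because oxygen is small and C6 would already be pyramidalizing. The contact at C8 was expected to be about as long or slightly longer. All these costs would, the forecaster concluded, pile up into a high barrier.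

What has to be known to test this? The geometry of the ring comes before anything else. The calculation gives 1.54 Å for N4-C8 and 1.87 Å for C6-O3 and 1.69 Å for C6-N4 at the transition state. For a scale, the calculation puts N4-C8 measuring 1.42 Å at the product end of the path and C6-O3 measuring 1.38 Å. The amide bond sets out with C6-N4 measuring 1.37 Å at the reactant end of the path.

Lengths alone say nothing about how far each bond has changed, and a definition is needed here: by bond order is meant the Wiberg bond order in the IAO basis, by charge the IAO charge, at B3LYP-D3(BJ)/def2-SVP. In the calculation, N4-C8 stands at 77% of its change in bond order at the transition state, and C6-O3 stands at 37% of its change in bond order. For the breaking bond, C6-N4 stands at 48% of its change in bond order. Over the whole ring, the three forming and breaking bonds have made 54% of their change in bond order on average. As for the sequence, along the path C6-O3 lags behind N4-C8, and along the path C6-N4 lags behind N4-C8. Is there a pause between these events? According to the calculation, along the path the bonds change in one stage. Which way does charge move? The calculation finds that partner B has given up 0.33 e of charge at the transition state.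

How high is the climb? A convention must be fixed before any energy: energies are given in electronic energy at ωB97M-V/def2-TZVP//B3LYP-D3(BJ)/def2-SVP in the gas phase, unless something else is named, and a barrier is counted from the separated molecules. The calculation gives a 43.2 kcal/mol barrier in electronic energy above the separated molecules at ωB97M-V/def2-TZVP//B3LYP-D3(BJ)/def2-SVP in the gas phase. Does the figure depend on the functional? In the calculation, the same saddle point gives a barrier in electronic energy above the separated molecules in the gas phase of 42.0 kcal/mol at B3LYP-D3(BJ)/def2-SVP, 44.0 kcal/mol at M06-2X/def2-TZVP and 43.2 kcal/mol at ωB97M-V/def2-TZVP. Where is the energy spent? Bending the molecules takes 51.4 kcal/mol of electronic energy to distort partner A into its transition-state shape at B3LYP-D3(BJ)/def2-SVP in the gas phase. The other molecule needs 34.1 kcal/mol of electronic energy to distort partner B into its transition-state shape at B3LYP-D3(BJ)/def2-SVP in the gas phase. Against these the calculation sets an electronic interaction energy of -43.6 kcal/mol between the two distorted partners at the transition state at B3LYP-D3(BJ)/def2-SVP in the gas phase.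

Now the guesses, one at a time. On the height: the blind forecast of 48.0 kcal/mol for the barrier in electronic energy above the separated molecules at ωB97M-V/def2-TZVP//B3LYP-D3(BJ)/def2-SVP in the gas phase came out 4.8 kcal/mol too high. On where the saddle point lies: the blind forecast that the transition state would be late does not hold: the saddle point is central. On the bond at C8: the blind forecast of 1.72 Å for N4-C8 at the transition state came out 0.18 Å too long. On the bond at C6: the forecast of 1.70 Å for C6-O3 came out 0.17 Å too short.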